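Which bonds change, and between which labelled atoms, in the step `N#C[C:2]1=[C:3](c2ccc(Br)cc2)[O:6][C:7](=[O:9])[C:4]1=[O:10]>>N#C[C:2]([C:3](c1ccc(Br)cc1)=[O:6])=[C:4]=[O:10].[C-:7]#[O+:9]`?

Two bonds have to be broken, O6-C7 and C7-C4, and both of them end at C7. As drawn, from left to right, this step is a loss of carbon monoxide from a furan-2,3-dione to an alpha-oxoketene.

The step forms no bond between atoms that are apart in the reactant. The reactant is a five-membered ring of C2, C3, O6, C7 and C4, with the ring's carbon-carbon double bond between C2 and C3. C2 carries the cyano group and C3 carries the para-bromophenyl group. O6 is the ring oxygen, bonded to C3 and C7. C7 is a carbonyl carbon with O9 as its oxygen, and its neighbour C4 is a second carbonyl carbon with O10 as its oxygen.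

With O6-C7 and C7-C4 broken, the ring is open and C7 is bonded to O9 alone. C7-O9 rises to a triple bond in the carbon monoxide product, which has a formal negative charge on C7 and a formal positive charge on O9. In the open-chain product, O6-C3 rises to a double bond, and C3 is now a ketone carbon. C2-C3 drops to a single bond, and C4-C2 rises to a double bond. C4 now bears two double bonds, one to C2 and one to O10, and this is the ketene unit.

In this class one molecule passes through the saddle point; level, geometries and harmonic frequencies: B3LYP-D3(BJ)/def2-SVP, gas phase; both barriers count from the reactant at its lowest located minimum. Zero-point energy is what a molecule's vibrations keep at absolute zero; a barrier takes in its change from starting point to saddle point. For this step the calculation gives 32.6 kcal/mol in electronic energy and 29.6 kcal/mol with zero-point energy: its correction is -3.0 kcal/mol. The class is counted over 337 steps: their median correction is -2.8 kcal/mol, and four in five of them fall between -3.0 kcal/mol and -2.6 kcal/mol; the step told here lies at the lower end of that range. An estimate for a further step of the class: its electronic barrier with 2.8 kcal/mol taken off, give or take 0.2 kcal/mol; at least four counted steps in five bear that out. Tried on this step: 32.6 kcal/mol with 2.8 kcal/mol taken off comes to 29.8 kcal/mol; the calculation gives 29.6 kcal/mol: 0.2 kcal/mol off, inside the margin.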